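A: Start from the drawn reactant, `N[C@@H:4]1[O:1][CH2:8][C@H:2]1O`. It is a ring of one oxygen and three carbons. C4 carries the amino group and is bonded to O1 and to C2. C2 carries the hydroxyl group. C8 is a methylene group between O1 and C2.

B: And the products?

A: `N[CH:4]=[O:1]` and `O[CH:2]=[CH2:8]`. The amino group stays on C4, the hydroxyl group stays on C2. To get there, C4-C2 breaks and C8-O1 breaks. C4-O1 rises to a double bond, and C2-C8 rises to a double bond. No hydrogen moves.

B: So the two bonds that break lie opposite each other, and the two that remain become the double bonds of the fragments. What does the saddle point look like?

A: At the saddle point the reacting atoms O1, C4, C2 and C8 form a ring of four atoms. The geometries, the saddle point's and those of the minima on either side of it, were optimised at B3LYP-D3(BJ)/def2-SVP in the gas phase. Every other level is a single point on those geometries.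

B: Then two things are open. How high is the climb to that saddle point? And what happens to the number when these geometries are evaluated at the other levels? Give me the convention before any energy.

A: Throughout, energies are given in electronic energy at B3LYP-D3(BJ)/def2-SVP in the gas phase, unless something else is named, and a barrier is counted from the minimum at the reactant end of the path.

B: Shifts before barriers, please. Begin with the level that keeps the basis set of the optimisation.

A: For this saddle point, going from B3LYP-D3(BJ)/def2-SVP to B3LYP/def2-SVP//B3LYP-D3(BJ)/def2-SVP, in electronic energy in the gas phase, moves the barrier, counted from the minimum at the reactant end of the path, by 0.2 kcal/mol, which counts as about the same.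

B: Next the two levels with the other basis set, one at a time.

A: In the calculation, going from B3LYP-D3(BJ)/def2-SVP to M06-2X/def2-TZVP//B3LYP-D3(BJ)/def2-SVP, in electronic energy in the gas phase, raises the barrier, counted from the minimum at the reactant end of the path, by 5.0 kcal/mol.

B: And the remaining one?

A: There, going from B3LYP-D3(BJ)/def2-SVP to ωB97M-V/def2-TZVP//B3LYP-D3(BJ)/def2-SVP, in electronic energy in the gas phase, raises the barrier, counted from the minimum at the reactant end of the path, by 4.5 kcal/mol.

B: Now the barriers themselves, in the same order of levels.

A: Computed for this ring opening, on the geometries optimised at B3LYP-D3(BJ)/def2-SVP, the saddle point's and those of the minima on both sides, the barrier in electronic energy above the minimum at the reactant end of the path in the gas phase comes to 48.8 kcal/mol at B3LYP-D3(BJ)/def2-SVP, 48.9 kcal/mol at B3LYP/def2-SVP, 53.8 kcal/mol at M06-2X/def2-TZVP and 53.3 kcal/mol at ωB97M-V/def2-TZVP.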